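Question: for the addition of `[CH2:1]=[CH:8]/C(N)=[O+]/[B-](F)(F)F` to `Br[c:2]1[cH:5][cH:6][cH:7]o1`, follow the bond changes along the computed path and state where the transition state lies, in which order the two new bonds change, and how high the barrier is.

The reacting atoms form a ring of six: C1, C2, C5, C6, C7 and C8. Four of them, C2, C5, C6 and C7, are the carbon atoms of the five-membered ring of `Br[c:2]1o[cH:7][cH:6][cH:5]1`, where C2 carries the bromine and both C2 and C7 are bonded to the ring oxygen. The other two, C1 and C8, are the alkene carbons of `N/C(=[O+]\[B-](F)(F)F)[CH:8]=[CH2:1]`; C1 is the methylene end, and C8 carries the amide carbon whose oxygen holds the trifluoroborate unit. In the product `N/C(=[O+]\[B-](F)(F)F)[C@H:8]1[C@@H:7]2O[C@@:2](Br)([CH:5]=[CH:6]2)[CH2:1]1` the oxygen bridges C2 and C7. Reading the drawn structures, C2-C1 forms and C7-C8 forms. Inside the ring, C2-C5 drops to a single bond, C6-C7 drops to a single bond, and C1-C8 drops to a single bond, while C5-C6 rises to a double bond. The arrangement treated is endo, with the alkene partner s-cis and boron anti.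

Three things are open. Where on the path is the top? Do the two new bonds change together or one after the other? How high is the barrier?

Two conventions are needed for the walk along the path. On the measures of bonding, charges are IAO charges and bond orders are Wiberg bond orders in the IAO basis. On the energies, the level is B3LYP-D3(BJ)/def2-SVP in the gas phase and the energies are given in electronic energy, unless something else is named; a barrier is counted from the complex of the two partners.

Start at the reactant end and look at the two gaps that have to close, the one at the bromine-bearing carbon and the one at the unsubstituted carbon next to oxygen. In the calculation, at 4% of the stretch of the path in which the bonds change the electronic energy at B3LYP-D3(BJ)/def2-SVP in the gas phase is 4.6 kcal/mol above the complex of the two partners, with C2-C1 at 2.55 Å (bond order 0.08), C7-C8 at 2.82 Å (0.04).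

The next thing to locate is the top of the profile. According to the computed path, the transition state comes at 47% of the stretch of the path in which the bonds change. In terms of bond progress, judged by how far the bond changes have come, the transition state is central.

Now go on toward the product end and look at the same two contacts again. There, at 76% of the stretch of the path in which the bonds change the electronic energy at B3LYP-D3(BJ)/def2-SVP in the gas phase is 11.7 kcal/mol above the complex of the two partners, with C2-C1 at 1.62 Å (bond order 0.87), C7-C8 at 2.15 Å (0.54).

Which of the two new bonds moves ahead of the other? As for the sequence, along the path C2-C1 changes before C7-C8. Does an intermediate separate the two events? On this the result is that the path runs in one stage.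

What remains is the height of the climb. The path's own top corresponds to a barrier in electronic energy above the complex of the two partners at B3LYP-D3(BJ)/def2-SVP in the gas phase that comes to 17.1 kcal/mol. A single-point energy on the same geometries yields a barrier in electronic energy above the complex of the two partners at ωB97M-V/def2-TZVP//B3LYP-D3(BJ)/def2-SVP in the gas phase that comes to 19.3 kcal/mol.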